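`Clc1ccc([C:1]#[N+:2][S-:6])cc1.CC(C)(C)[C:5]#[CH:3]`

Bonds to make: C1-C5 forms, from the carbon end of a three-atom chain to the substituted carbon of an alkyne, and S6-C3 forms, from the sulfur end of that chain to the alkyne's terminal carbon. Nothing has to break outright. C1-N2 and C5-C3 are each drawn as triple bonds in the reactants and as ring bonds in the product, with the two atoms of each pair still joined. The whole reaction, labelled: `Clc1ccc([C:1]#[N+:2][S-:6])cc1.CC(C)(C)[C:5]#[CH:3]>>CC(C)(C)[c:5]1[c:1](-c2ccc(Cl)cc2)[n:2][s:6][cH:3]1`.

Now the molecules, one at a time. One reactant is `Clc1ccc([C:1]#[N+:2][S-:6])cc1`. Its chain runs C1, N2, S6, with a triple bond between the carbon and the nitrogen and a single bond between the nitrogen and the sulfur. As drawn, N2 has a formal plus charge and S6 a formal minus charge. C1 carries a para-chlorophenyl group, and S6 carries nothing else, so it is the open end of the chain.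

The other reactant is `CC(C)(C)[C:5]#[CH:3]`, a terminal alkyne. C5 carries a tert-butyl group and C3 carries one hydrogen.

The product is `CC(C)(C)[c:5]1[c:1](-c2ccc(Cl)cc2)[n:2][s:6][cH:3]1`, an isothiazole, drawn with no formal charges. It has a five-membered ring holding one sulfur, one nitrogen and three carbons. Going round the ring: C1, N2, S6, C3, C5, and back to C1. The para-chlorophenyl group stays on C1, which is now a ring carbon bonded to N2. The tert-butyl group stays on C5, which is the ring carbon between C1 and C3. So the two groups end up on neighbouring ring carbons. C3 keeps its hydrogen and is the ring carbon bonded to sulfur.

A card of this reaction's class is counted over 59 reactions that we have computed ourselves, each with a path that joins its two ends; each is, as drawn, a 1,3-dipolar cycloaddition of a nitrile sulfide to an alkyne; all of them are computed here along the path that bonds the substituted carbon of the alkyne to the carbon end of the dipole, and vary in the group on the nitrile sulfide's carbon and in the group on the triple bond; the card was counted without this reaction, of which the same holds. A barrier counts from the separated molecules; all energies are electronic, at ωB97M-V/def2-TZVP//B3LYP-D3(BJ)/def2-SVP in the gas phase. From 5.0 kcal/mol to 13.3 kcal/mol run the middle eight tenths of the card's barriers; their median, 6.8 kcal/mol, is what the card estimates for this reaction. The card's test on itself: each member is left out in turn and given the median of the others; the mean absolute error is 3.2 kcal/mol, and 37% of the estimates lie within two kcal/mol. This reaction's barrier from the calculation itself is 15.8 kcal/mol. That lies over the upper end of the span of the card's middle eight tenths. The estimate is 9.0 kcal/mol too low; this miss is larger than the card's mean error, 3.2 kcal/mol. At the saddle point, C1-C5 measures 2.31 Å to 2.45 Å in eight of ten of the card's reactions; the estimate, their median, is 2.40 Å, the calculated length 2.46 Å, 0.06 Å apart; S6-C3 measures 2.55 Å to 2.75 Å in eight of ten of the card's reactions; the estimate, their median, is 2.65 Å, the calculated length 2.58 Å, 0.07 Å apart. Which of the two forming bonds is the longer, the estimate has right: S6-C3. As judged by how far its bonds have changed, the saddle point is early.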